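The groups at the reacting atoms can be read from the drawing: `[CH3:7][OH:3].C[C:8](C)=[N:6]c1cccc(Cl)c1>>[CH2:7]=[O:3].C[CH:8](C)[NH:6]c1cccc(Cl)c1`. As drawn, from left to right, this step is an uncatalysed transfer of two hydrogens from an alcohol to an imine. The alcohol is methanol, `[CH3:7][OH:3]`, in which C7 carries O3, H7 and two further hydrogens, and O3 carries H3. The imine, `C[C:8](C)=[N:6]c1cccc(Cl)c1`, derives from acetone: C8 carries two methyl groups and no hydrogen, and it is double-bonded to N6. N6 carries a benzene ring with a chlorine meta to the nitrogen, and N6 has no hydrogen as drawn. H7 passes from C7 to C8: H7-C7 breaks and H7-C8 forms. H3 passes from O3 to N6: O3-H3 breaks and H3-N6 forms. C7-O3 rises to a double bond, which gives formaldehyde, `[CH2:7]=[O:3]`. C8-N6 drops to a single bond, which gives the amine `C[CH:8](C)[NH:6]c1cccc(Cl)c1`. In that amine, C8 carries the former H7, N6 and the two methyl groups, and N6 carries the former H3, C8 and the chlorinated ring. As its zero a barrier has the separated molecules; no structure was relaxed in a solvent model: each such model acts on the gas-phase geometries as they are; barriers are told in electronic energy, at B3LYP-D3(BJ)/def2-SVP. This step has a barrier of 19.2 kcal/mol in the gas phase and one of 20.2 kcal/mol in a conductor-like polarizable continuum model of toluene, a shift of +1.0 kcal/mol with the change of medium. Among the steps counted for the class, 167 in all, the median shift of the barrier is +0.8 kcal/mol; eight of ten lie between +0.4 kcal/mol and +1.1 kcal/mol; this step belongs to those counted and lies within that span. With a further step of the class in view, to get the barrier in the conductor-like model of toluene, add 0.8 kcal/mol to the one in the gas phase; the margin on that is 0.4 kcal/mol, the span's greatest distance from the median; what the margin covers is the shift's spread among the counted steps, not a model's error. With this step's own numbers the rule reads 19.2 kcal/mol plus 0.8 kcal/mol, or 20.0 kcal/mol, and the calculation in the conductor-like model of toluene has 20.2 kcal/mol; the two lie 0.2 kcal/mol apart, inside the margin; had nothing been added, 1.0 kcal/mol would lie between the two. With the geometries unchanged, a better level, ωB97M-V/def2-TZVP, gives this step a gas-phase barrier of 30.8 kcal/mol.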